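What barrier does the calculation give for `C/[CH:4]=[CH:6]/[CH:1]=[CH:3]/C.Fc1cccc([CH:9]=[O:5])c1>>C[C@H:4]1[CH:6]=[CH:1][C@@H:3](C)[O:5][C@H:9]1c1cccc(F)c1`, and what becomes of that number at other levels of theory?

Let us begin with the bonds. Two new bonds have to be made, C4-C9 and C3-O5. C4 and C3 are the two ends of the carbon chain of the diene, while C9 and O5 are the carbon and oxygen of the aldehyde group. Now look at what the other bonds must do to reach the drawn product. C9-O5 drops to a single bond. C4-C6 drops to a single bond, C1-C3 drops to a single bond, and C6-C1 rises to a double bond. Walk round the product and you pass C4, C6, C1, C3, O5 and C9, a six-membered ring with one oxygen in it. A methyl group stands on C4, another on C3, and the fluorinated benzene ring on C9.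

The step drawn here, read from left to right, is a hetero-Diels-Alder reaction of a diene with a heterodienophile.

At the saddle point the reacting atoms form a ring of six atoms, and the shape is endo. That saddle point and the minima on both sides were optimised at B3LYP-D3(BJ)/def2-SVP, and each other level below is a single point on those structures.

So there are two things to ask. How high is the barrier at the level that produced the structures? And what do the other levels give for the barrier and for the reaction energy?

Take the energies patiently, one level at a time. What follows is electronic energy at B3LYP-D3(BJ)/def2-SVP in the gas phase, with each barrier counted from the separated molecules, wherever nothing else is named. Here the calculation arrives at a barrier that comes to 17.2 kcal/mol in electronic energy above the separated molecules at B3LYP-D3(BJ)/def2-SVP in the gas phase. For the reaction as a whole, the same level has a -21.7 kcal/mol reaction energy in electronic energy between the separate, relaxed molecules of the two sides at B3LYP-D3(BJ)/def2-SVP in the gas phase.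

Now the first single point, which brings a barrier that comes to 28.7 kcal/mol in electronic energy above the separated molecules at B3LYP/6-31G(d)//B3LYP-D3(BJ)/def2-SVP in the gas phase. Its figure for the whole reaction is a -11.7 kcal/mol reaction energy in electronic energy between the separate, relaxed molecules of the two sides at B3LYP/6-31G(d)//B3LYP-D3(BJ)/def2-SVP in the gas phase. Next, write down the shift for this level. Set against B3LYP-D3(BJ)/def2-SVP, B3LYP/6-31G(d)//B3LYP-D3(BJ)/def2-SVP raises the barrier, counted from the separated molecules, by 11.5 kcal/mol; both barriers are in electronic energy in the gas phase.

The second single point brings a barrier that comes to 23.8 kcal/mol in electronic energy above the separated molecules at ωB97X-D/def2-TZVP//B3LYP-D3(BJ)/def2-SVP in the gas phase. Beside it stands a -22.3 kcal/mol reaction energy in electronic energy between the separate, relaxed molecules of the two sides at ωB97X-D/def2-TZVP//B3LYP-D3(BJ)/def2-SVP in the gas phase. Its shift completes your answer. Set against B3LYP-D3(BJ)/def2-SVP, ωB97X-D/def2-TZVP//B3LYP-D3(BJ)/def2-SVP raises the barrier, counted from the separated molecules, by 6.6 kcal/mol; both barriers are in electronic energy in the gas phase.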